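What the forecaster could see were the structures, the bonds that change, the level, the medium and the question; what it could not see was any number of the calculation. The step as drawn is `C/[N+:3]([CH2-:7])=[CH:9]/[C:8](C)=O.O=[N+]([O-])[CH:4]=[CH2:5]>>C[N:3]1[CH2:7][C@H:4]([N+](=O)[O-])[CH2:5][C@@H:9]1[C:8](C)=O`. As drawn, from left to right, this step is a 1,3-dipolar cycloaddition of an azomethine ylide to an alkene. Partner A is `[CH2-:7]/[N+:3](C)=[CH:9]\[C:8](C)=O`, which bears N3, C7, C8 and C9, and partner B is `[CH2:5]=[CH:4][N+](=O)[O-]`, which bears C4 and C5.

In partner A, N3 carries a methyl group and stands between C7, a bare methylene end, and C9, which bears the acetyl group whose carbonyl carbon is C8. In partner B, C4 bears the nitro group and C5 is a methylene end. Two bonds form, C9-C5 and C7-C4, so each end of partner A finds one carbon of partner B and a ring closes through N3. C5-C4 and N3-C9 each drop to a single bond. The drawing thus fixes the connections: the bare methylene end meets the nitro-bearing carbon, and the acetyl-bearing carbon meets the methylene end of partner B. What the drawing leaves open is how high the barrier is, how long the two new bonds are at the transition state, and how far the structure there has come along the path.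

The forecaster judged the donor orbital of partner A to lie high and the acceptor orbital of partner B to lie low. The forecaster concluded that the gap should be small and that the barrier above the complex should be low. The forecaster reasoned that the acetyl group should make C9 a weaker nucleophile and that C5 should be the more electrophilic site. The forecaster expected C9-C5 to be the shorter forming bond at the transition state and expected C7-C4 to lag behind. The transition state should come early with both bonds still long.

The saddle point in the calculation, exo in shape and with the acetyl carbonyl group s-cis to the reacting double bond beside it, has a single imaginary frequency of 265i cm-1. Of the stretching of the two forming bonds in the imaginary mode, C9-C5 makes up 51%. The optimised structure shows C9-C5 measuring 2.35 Å at the transition state; the forecast of 2.30 Å for C9-C5 proved 0.05 Å too short, which counts as a hit. For the remaining bond the geometry shows C7-C4 measuring 2.46 Å; the forecast of 2.90 Å for C7-C4 proved 0.44 Å too long. The ring of the product has C9-C5 measuring 1.56 Å at the product end of the path and C7-C4 measuring 1.57 Å.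

Now the energies. Here the level is ωB97M-V/def2-TZVP//B3LYP-D3(BJ)/def2-SVP in the gas phase, energies are told in electronic energy and a barrier is measured from the complex of the two partners, save where something else is named. The barrier in electronic energy above the complex of the two partners in the gas phase, always with the saddle point and the minima on both sides as optimised at B3LYP-D3(BJ)/def2-SVP, comes to 3.5 kcal/mol at B3LYP-D3(BJ)/def2-SVP, 5.1 kcal/mol at M06-2X/def2-TZVP, 1.7 kcal/mol at PBE0-D3(BJ)/def2-SVP, 4.5 kcal/mol at ωB97X-D/def2-SVP and 5.1 kcal/mol at ωB97M-V/def2-TZVP. The blind forecast of 5.0 kcal/mol for the barrier in electronic energy above the complex of the two partners at ωB97M-V/def2-TZVP//B3LYP-D3(BJ)/def2-SVP in the gas phase proved 0.1 kcal/mol too low, which counts as a hit. The full step comes to a reaction energy of -49.8 kcal/mol between the minima at the two ends of the path, in electronic energy at ωB97M-V/def2-TZVP//B3LYP-D3(BJ)/def2-SVP in the gas phase.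

The frontier orbitals put the HOMO of partner A at -5.2 eV at B3LYP-D3(BJ)/def2-SVP and the LUMO of partner B at -2.7 eV at B3LYP-D3(BJ)/def2-SVP. Between the partners, the gap from the HOMO of partner A to the LUMO of partner B at B3LYP-D3(BJ)/def2-SVP, 2.5 eV, is smaller than the gap from the HOMO of partner B to the LUMO of partner A at B3LYP-D3(BJ)/def2-SVP, 6.9 eV. Reaching the geometry of the transition state costs each partner energy: the electronic distortion energy of partner B at B3LYP-D3(BJ)/def2-SVP in the gas phase, 5.2 kcal/mol, is smaller than that of partner A, 8.3 kcal/mol. Once distorted, the partners meet with an electronic interaction energy of -18.2 kcal/mol between the two distorted partners at the transition state at B3LYP-D3(BJ)/def2-SVP in the gas phase.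

For the electronic structure along the path, by bond order is meant the Wiberg bond order in the IAO basis, by charge the IAO charge, at B3LYP-D3(BJ)/def2-SVP. Partner A has given up 0.22 e of charge at the transition state, and partner B has taken up 0.22 e of charge at the transition state. The two forming bonds carry a bond order of 0.30 for C9-C5 at the transition state and a bond order of 0.22 for C7-C4. Elsewhere in the reacting atoms the calculation has a bond order of 1.57 for C5-C4, a bond order of 1.11 for C9-C8 and a bond order of 1.44 for C7-N3.

How far along the path does this structure stand? C9-C5 stands at 29% of its change in bond order, and C7-C4 stands at 22% of its change in bond order. The two forming bonds have made 25% of their change in bond order on average. The blind forecast that the transition state would be early holds: this is an early transition state.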